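`[CH2:3]=[CH:8][OH:1].N[CH:5]=[O:6]`

At the saddle point the reacting atoms close a ring of six: O1, C8, C3, H3, O6 and C5. The ring joins two molecules, `[CH2:3]=[CH:8][OH:1]` and `N[CH:5]=[O:6]`. In the drawn structures the hydroxyl oxygen O1 sits on C8, and H3 sits on the neighbouring carbon C3. The second molecule offers a carbonyl group, C5 and O6, with an amino group on C5.

Reading round the ring, four bonds change as drawn. C5-O1 forms, and O6-H3 forms. C3-H3 breaks, and C8-O1 breaks. The hydroxyl group and the hydrogen thus pass from one molecule to the other. What remains of the two-carbon fragment is `C#C`, and the carbonyl compound becomes `N[CH:5]([OH:6])[OH:1]`, in which C5 carries two hydroxyl groups beside its amino group.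

The saddle point and the minima on both sides of it were optimised at B3LYP-D3(BJ)/def2-SVP; each other level enters as a single point on those structures. Two questions are open. How high is the barrier of this exchange? And how does the number move when the level changes while the structures are kept?

A convention comes before any energy: what follows is electronic energy at B3LYP-D3(BJ)/def2-SVP in the gas phase wherever nothing else is named, with each barrier counted from the separated molecules.

The shifts are taken up ahead of the barriers. The calculation gives that going from B3LYP-D3(BJ)/def2-SVP to B3LYP/def2-SVP//B3LYP-D3(BJ)/def2-SVP, in electronic energy in the gas phase, raises the barrier, counted from the separated molecules, by 4.4 kcal/mol. For the remaining level it gives that going from B3LYP-D3(BJ)/def2-SVP to ωB97M-V/def2-TZVP//B3LYP-D3(BJ)/def2-SVP, in electronic energy in the gas phase, moves the barrier, counted from the separated molecules, by 0.3 kcal/mol, which counts as about the same.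

The barriers themselves come next, in the same order of levels. At the geometry's own level the calculation gives a barrier in electronic energy above the separated molecules at B3LYP-D3(BJ)/def2-SVP in the gas phase that comes to 73.6 kcal/mol. Next it gives a barrier in electronic energy above the separated molecules at B3LYP/def2-SVP//B3LYP-D3(BJ)/def2-SVP in the gas phase that comes to 78.0 kcal/mol. For the remaining level it gives a barrier in electronic energy above the separated molecules at ωB97M-V/def2-TZVP//B3LYP-D3(BJ)/def2-SVP in the gas phase that comes to 73.8 kcal/mol.

The reaction energies stand apart from the barriers and are given in the same sequence. The calculation gives a 43.5 kcal/mol reaction energy in electronic energy between the separate, relaxed molecules of the two sides at B3LYP-D3(BJ)/def2-SVP in the gas phase. Then comes a 43.7 kcal/mol reaction energy in electronic energy between the separate, relaxed molecules of the two sides at B3LYP/def2-SVP//B3LYP-D3(BJ)/def2-SVP in the gas phase. The sequence closes with a 35.7 kcal/mol reaction energy in electronic energy between the separate, relaxed molecules of the two sides at ωB97M-V/def2-TZVP//B3LYP-D3(BJ)/def2-SVP in the gas phase.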